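The bonds to be made and broken can be read from the labelled reaction, `c1cc(cc2c1O[C@H](C(C)(O)C)C2)/[CH:8]=[N:5]/c1ccc(F)cc1.[C@H]1([C:10](=O)[OH:4])[N:3]([C:9]2=[CH:1]COCC2)CCC1>>C1/[N+:3]([C@H]([C:10](=O)[O-:4])CC1)=[C:9]1/[C@@H:1]([C@@H:8](c2cc3c(O[C@@H](C3)C(O)(C)C)cc2)[NH:5]c2ccc(cc2)F)COCC1`. C8-C1 forms, N5-H4 forms, and H4-O4 breaks. The change drawn is an addition of a proline enamine to an imine.

The labels fix the roles. In the reactants C8 carries a double bond to N5, which bears the fluorophenyl ring; C1 is the ring carbon doubly bonded to C9, and C9 carries N3 of the proline ring; H4 is bonded to O4 of the carboxylic acid group. In the product C9-C1 falls to a single bond, N3-C9 becomes a double bond and C8-N5 drops to a single bond; N3 bears a positive formal charge and O4 a negative one.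

Three questions stand open. How high is the saddle point of this step? What happens to that figure when the kind of energy changes? What happens when the count moves to another zero?

In this discussion, counting starts at the separated molecules, in gas-phase electronic energy, unless said otherwise. Both energies and geometries stem from a neural network potential named OrbMol v2. On that footing the computation yields a 2.3 kcal/mol barrier, in electronic energy, above the separated molecules for the saddle point. The path began from a single initial conformer.

Free energy comes next, and one term in it needs a definition. The treatment of low modes after Grimme gives each vibration an entropy between that of a harmonic oscillator and that of a free rotor, closer to the rotor the softer the vibration, while zero-point energy and enthalpy stay harmonic. The saddle point then shows a 19.5 kcal/mol barrier, in free energy (1 atm, 298 K, low modes treated after Grimme), above the separate molecules. In free energy, the barrier from the isolated molecules lies 17.2 kcal/mol higher than in electronic energy.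

Now the zero of the count: what does the electronic barrier become when the two partners are counted as one bound unit? The calculation reports a 14.1 kcal/mol barrier, in electronic energy, above the two partners' complex. The electronic barrier is 11.8 kcal/mol higher from the complex of the two partners than from the separate molecules. Beside these stands a 16.2 kcal/mol barrier, in free energy, above the complex of the two partners.

What lies on the product side? The step has a 1.3 kcal/mol reaction energy, in electronic energy, from one end of the path to the other (a count that starts at the reactant complex). The potential aims to copy ωB97M-V/def2-TZVPD. The energy of the saddle point was lowered by three tenths of a kcal/mol, to agree with DFT on similar steps. Zero-point energy is not part of the electronic energies, while a hydrogen moves in this step.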